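`C[N-:1][N+:4]#[C:5]C1CC1.c1csc([CH:7]=[O:2])c1`

C5-O2 and N1-C7 are the two bonds to make in `C[N-:1][N+:4]#[C:5]C1CC1.c1csc([CH:7]=[O:2])c1>>C[N:1]1[N:4]=[C:5](C2CC2)[O:2][C@@H:7]1c1cccs1`. O2 and C7 start out as the carbonyl of the aldehyde `[O:2]=[CH:7]c1cccs1`, and O2-C7 drops to a single bond. C5-N4 is drawn triple on the left and double on the right. N1, N4, C5, O2 and C7 end up in a new ring of five atoms, with the thiophene ring on C7 and the methyl group on N1.

That is the cyclopropyl member, with `C[N-:1][N+:4]#[C:5]C1CC1` as the partner of the aldehyde. The methoxymethyl member swaps in `C[N-:1][N+:4]#[C:5]COC` and keeps the same aldehyde. So there is one change, and it sits on C5: the varied group is bonded directly to an atom that gains a new bond. N1 stands two bonds away from C5, and C7 belongs to the aldehyde.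

Open questions for my later self. What does swapping that one group do to the barrier? What happens at the transition state to C5-O2, the bond that starts at the altered carbon? Then what about N1-C7, the bond that starts two atoms away? And where does each step end?

Energies now: unless something else is named, an energy here is an electronic energy at ωB97M-V/def2-TZVP on geometries from B3LYP-D3(BJ)/def2-SVP in the gas phase and a barrier is counted from the separated molecules. In the calculation, from the methoxymethyl member to the cyclopropyl member the barrier in electronic energy above the separated molecules at ωB97M-V/def2-TZVP//B3LYP-D3(BJ)/def2-SVP in the gas phase goes down by 3.0 kcal/mol, from 5.3 kcal/mol to 2.3 kcal/mol.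

On to the two transition states, one bond at a time. For the bond talk, the bond orders are of Wiberg's kind, in the IAO basis, at B3LYP-D3(BJ)/def2-SVP. Where do they sit on the path? Computed, the transition state is early in both members. How long is C5-O2 in each member and how much of its change has it made, and then the same for N1-C7? The two members are about the same in the C5-O2 distance, the N1-C7 distance, the share of its change in bond order that C5-O2 has made and the share of its change in bond order that N1-C7 has made, all at the transition state.

Where does each step end? On the computed path, the reaction energy in electronic energy between the separate, relaxed molecules of the two sides at ωB97M-V/def2-TZVP//B3LYP-D3(BJ)/def2-SVP in the gas phase for the cyclopropyl member, -57.7 kcal/mol, is lower than that for the methoxymethyl member, -55.2 kcal/mol.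

How far does the effect on the barrier hang on the method? For the optimisation method alone, the barrier in electronic energy above the separated molecules at B3LYP-D3(BJ)/def2-SVP in the gas phase for the methoxymethyl member, 2.2 kcal/mol, is higher than that for the cyclopropyl member, 0.1 kcal/mol.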